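`N[C:7]1=[C:1](O)[CH2:2][N:5]=[N:9]1`

Bond bookkeeping: C2-N5 breaks, and that is the only bond as drawn that is lost; nothing new forms. The starting material `N[C:7]1=[C:1](O)[CH2:2][N:5]=[N:9]1` is a five-membered ring in which C7 carries the amino group, C1 carries the hydroxyl group, C2 is the methylene carbon, and N5 and N9 are joined by a double bond. Cutting C2-N5 opens the ring to `N[C:7](=[N+:9]=[N-:5])[C:1](O)=[CH2:2]`. In the open chain C2-C1 rises to a double bond, C1-C7 drops to a single bond, and C7 now holds a double bond to N9. N9 is drawn with a positive formal charge and the terminal N5 with a negative one. The whole step, for later reference, is `N[C:7]1=[C:1](O)[CH2:2][N:5]=[N:9]1>>N[C:7](=[N+:9]=[N-:5])[C:1](O)=[CH2:2]`.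

The saddle point and the minima on both sides were optimised at B3LYP-D3(BJ)/def2-SVP in the gas phase; every other level here is a single point on those structures. Convention for these notes: unless something else is named, an energy here is an electronic energy at B3LYP-D3(BJ)/def2-SVP in the gas phase, and a barrier is counted from the minimum at the reactant end of the path.

Questions to keep open while reading on. How high is the climb for opening this ring? What does each of the other levels give for the same climb? What does the open chain cost against the ring?

Barriers, own level at the start of the list: with the saddle point and the minima on both sides kept as optimised at B3LYP-D3(BJ)/def2-SVP, the barrier in electronic energy above the minimum at the reactant end of the path in the gas phase comes to 30.6 kcal/mol at B3LYP-D3(BJ)/def2-SVP, 31.1 kcal/mol at B3LYP/def2-SVP and 38.7 kcal/mol at M06-2X/def2-TZVP.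

Reaction energies next. For the geometry's own level the calculation gives a reaction energy of 10.5 kcal/mol in electronic energy between the minima at the two ends of the path at B3LYP-D3(BJ)/def2-SVP in the gas phase. The single point with the dispersion term left out yields a reaction energy of 10.4 kcal/mol in electronic energy between the minima at the two ends of the path at B3LYP/def2-SVP//B3LYP-D3(BJ)/def2-SVP in the gas phase. The remaining level comes out with a reaction energy of 14.5 kcal/mol in electronic energy between the minima at the two ends of the path at M06-2X/def2-TZVP//B3LYP-D3(BJ)/def2-SVP in the gas phase.

Now the shifts against the geometry's own level, in the same order of levels. In electronic energy in the gas phase, the change from B3LYP-D3(BJ)/def2-SVP to B3LYP/def2-SVP//B3LYP-D3(BJ)/def2-SVP moves the barrier, counted from the minimum at the reactant end of the path, by 0.5 kcal/mol, which counts as about the same. In electronic energy in the gas phase, the change from B3LYP-D3(BJ)/def2-SVP to M06-2X/def2-TZVP//B3LYP-D3(BJ)/def2-SVP raises the barrier, counted from the minimum at the reactant end of the path, by 8.1 kcal/mol.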